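`COC(=O)[N-:9]/[N+:2](C)=[N:1]/C.C[Se][CH:4]=[CH2:5]`

A methoxycarbonyl group sits on N9, methyl groups sit on N2 and on N1, a methylseleno group sits on C4, and C5 carries two hydrogens and nothing else: `COC(=O)[N-:9]/[N+:2](C)=[N:1]/C.C[Se][CH:4]=[CH2:5]>>COC(=O)[N:9]1[N:2](C)[N:1](C)[CH2:5][C@H:4]1[Se]C`. The step drawn here, read from left to right, is a 1,3-dipolar cycloaddition of an azimine to an alkene.

Start with the azimine. N9, N2 and N1 form a chain of three nitrogens. N9, at one end of the chain, carries the formal minus charge and is bonded to the carbonyl carbon of the methoxycarbonyl group. N2, in the middle, carries the formal plus charge and its methyl group. N1, at the other end, is joined to N2 by a double bond and has a methyl group of its own.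

The alkene is a plain two-carbon unit with a double bond between C4 and C5. C4 bears one hydrogen and the selenium, and the selenium bears a methyl group. C5 is the unsubstituted methylene end.

The two ends of the nitrogen chain meet the two alkene carbons. N1, with its methyl group, pairs with the methylene end, so N1-C5 forms. N9, with the methoxycarbonyl group, pairs with the selenium-bearing carbon, so N9-C4 forms. N1-N2 drops to a single bond, and C5-C4 drops to a single bond. The link between N2 and N9 is drawn as a single line on both sides of the arrow. At the saddle point the reacting atoms form a ring of five atoms, and this transition state is endo.

New in the product is a saturated five-membered ring of three nitrogens and two carbons, with the formal charges gone. C4 now bears the methylseleno group, one hydrogen and N9, and it is drawn as a stereocentre.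

On geometries from B3LYP-D3(BJ)/def2-SVP throughout: electronic energies in the gas phase, with barriers from the separated molecules. Between B3LYP/def2-SVP and B3LYP-D3(BJ)/def2-SVP this step's barrier moves by -10.4 kcal/mol: from 12.8 kcal/mol to 2.4 kcal/mol. Of its class 162 steps are computed alike: for them that move has a median of -10.3 kcal/mol, and eight of ten lie between -11.6 kcal/mol and -8.5 kcal/mol: this step lies inside that span. In eight of ten or more of these steps the class's median, added to the barrier at B3LYP/def2-SVP, gave the barrier at B3LYP-D3(BJ)/def2-SVP to within 1.8 kcal/mol: on a next step of the class computed alike allow for that much. On this step itself 12.8 kcal/mol with the median added gives 2.5 kcal/mol, 0.1 kcal/mol from the 2.4 kcal/mol at B3LYP-D3(BJ)/def2-SVP: within that allowance; without the median added the miss is 10.4 kcal/mol; this step is itself among the 162 steps counted.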